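Bonds to account for in `O=[C:3]1[CH:2]=[CH:5][C@@H:7]1C1OCCO1>>O=[C:3]=[CH:2]/[CH:5]=[CH:7]/C1OCCO1`: none is made, and C3-C7 breaks. Left side first. The reactant `O=[C:3]1[CH:2]=[CH:5][C@@H:7]1C1OCCO1` is a four-membered ring with a carbonyl group, and its saturated ring carbon carries a five-membered ring with two oxygens. C3 is the carbonyl carbon. C7 is the ring carbon that bears the oxygen ring and one hydrogen, and C2 and C5 share the ring double bond. C3 and C7 are the two ring atoms joined by the bond that has to go.

Now the right side, `O=[C:3]=[CH:2]/[CH:5]=[CH:7]/C1OCCO1`. Here the ring of C3, C2, C5 and C7 has become an open chain, running from the carbonyl oxygen through C3, C2, C5 and C7 to the oxygen ring. C3-C2 rises to a double bond. C5-C7 rises to a double bond. C2-C5 drops to a single bond. The carbonyl oxygen stays on C3 on both sides, and C3 carries no hydrogen on either side. C2 and C5 each carry one hydrogen on both sides. C7 is a stereocentre on the left and a double-bond carbon on the right. The oxygen ring is drawn alike on both sides.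

As drawn, from left to right, this step is an electrocyclic ring opening of a cyclobutenone to a vinylketene.

Conventions for these notes: the setting, unless another is named: electronic energy, B3LYP-D3(BJ)/def2-SVP, the gas phase, with a barrier measured from the minimum at the reactant end of the path. For bonds, the bond orders are of Wiberg's kind, in the IAO basis. Along the path the bonds change in one stage. The bond to watch along the path is C3-C7, between the carbonyl carbon and the carbon bearing the oxygen ring.

Where does the transition state lie? 57% of the stretch of the path in which the bonds change lies before the transition state. Look at C3 and C7: at 57% of the stretch of the path in which the bonds change, the electronic energy at B3LYP-D3(BJ)/def2-SVP in the gas phase is 25.3 kcal/mol above the minimum at the reactant end of the path, with C3-C7 at 2.11 Å (bond order 0.43).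

How high is the barrier? The calculation finds a barrier that comes to 25.3 kcal/mol in electronic energy above the minimum at the reactant end of the path at B3LYP-D3(BJ)/def2-SVP in the gas phase. Beside it stands a barrier that comes to 27.5 kcal/mol in electronic energy above the minimum at the reactant end of the path at ωB97M-V/def2-TZVP//B3LYP-D3(BJ)/def2-SVP in the gas phase.

How far has the breaking bond, C3-C7, gone in bond order at the transition state? At the transition state the breaking bond stands at 56% of its change in bond order; under 40% counts as early and over 60% as late, so it is central; the per cent of the stretch measures something else, the place on the way. By which point on the way has C3-C7 made half of its change? C3-C7 has made half of its change by 53% of the stretch of the path in which the bonds change.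

Then C3 and C7 again: at 96% of the stretch of the path in which the bonds change, the electronic energy at B3LYP-D3(BJ)/def2-SVP in the gas phase is 14.5 kcal/mol above the minimum at the reactant end of the path, with C3-C7 at 2.44 Å (bond order 0.12). From the point at 96% of that stretch the energy has 17.9 kcal/mol yet to fall to the minimum at the product end of the path. The step has a -3.4 kcal/mol reaction energy in electronic energy between the minima at the two ends of the path at B3LYP-D3(BJ)/def2-SVP in the gas phase.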